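`COc1ccccc1[C:3]1=[C:8](C)[CH2:7][S:1](=O)(=O)[CH2:2]1>>COc1ccccc1[C:3]([C:8](C)=[CH2:7])=[CH2:2].O=[S:1]=O`

`CO[C:3]1=[C:8](C)[CH2:7][S:1](=O)(=O)[CH2:2]1>>CO[C:3]([C:8](C)=[CH2:7])=[CH2:2].O=[S:1]=O`

One class holds both reactions shown: taken from left to right as drawn, either one is a cheletropic loss of sulfur dioxide from a 3-sulfolene to a diene.

One group separates the two structures: the 2-methoxyphenyl member carries a 2-methoxyphenyl group on C3, and the methoxy member carries a methoxy group on C3. In the 2-methoxyphenyl member a carbon of the phenyl ring is bonded to C3; in the methoxy member an oxygen atom is. On the left-hand side of each reaction stands one molecule, a five-membered ring of S1, C2, C3, C8 and C7. S1 bears two oxygen atoms, and C3 and C8 are joined by a double bond. On the right-hand side stand two molecules: sulfur dioxide, with S1 and its two oxygen atoms, and an open-chain diene, with C2, C3, C8 and C7 in one chain. In both members the bonds C7-S1 and C2-S1 of the left-hand side are gone on the right-hand side. C7-C8 and C3-C2, single bonds on the left-hand side, are double bonds on the right-hand side, and C8-C3, a double bond on the left-hand side, is a single bond on the right-hand side. The changed group stands on C3 on each side, directly on an atom whose bonds change. On the right-hand side C3 is an inner carbon of the diene, with C2 as its methylene end. In the 2-methoxyphenyl member the group's methoxy substituent stands further off, on the ring carbon next to the one bonded to C3.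

The four numbers rest on the structures optimised at B3LYP-D3(BJ)/def2-SVP, on which the harmonic frequencies are computed at the same level; two reaction energies within 1.0 kcal/mol of each other are too close to call; otherwise the more negative one is named as the lower; the reaction energies compared come from the single level B3LYP-D3(BJ)/def2-SVP, for the gas phase; one definition serves both members: right-hand side less left-hand side, taken between the separate, relaxed molecules of the two sides; the zero-point-corrected energy of a molecule is its electronic energy together with what its harmonic vibrations hold at absolute zero.

Taken in electronic energy, the reaction energy is 12.3 kcal/mol in the 2-methoxyphenyl member's case and 5.0 kcal/mol in the methoxy member's: the methoxy member is lower in reaction energy by 7.3 kcal/mol.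

The reaction energies in the zero-point-corrected energy are 8.8 kcal/mol (the 2-methoxyphenyl member) and 1.9 kcal/mol (the methoxy member); the two differ by 6.9 kcal/mol, with the methoxy member the lower.

Subtracting the 2-methoxyphenyl member's reaction energy from the methoxy member's gives the energy of a formal exchange: the methoxy member's reaction forwards, the 2-methoxyphenyl member's backwards.

As the kind of energy changes, the 2-methoxyphenyl member's reaction energy shifts by -3.5 kcal/mol, the methoxy member's by -3.1 kcal/mol: the difference goes from -7.3 kcal/mol to -6.9 kcal/mol, a change of 0.4 kcal/mol.

In this class, where 365 pairs of 285 reactions are counted, the median sizes are 3.4 kcal/mol for the shift of a reaction energy and 0.1 kcal/mol for the change of a difference; in eight pairs out of ten the change stays at 0.3 kcal/mol or less; of 269 pairs with a lower member in electronic energy, that member is still the lower in the zero-point-corrected energy in 264, the other one in none, and the call is too close in 5; this pair is part of that count.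

For one more pair from the class, the difference in electronic energy is kept as the estimate in the zero-point-corrected energy, with 0.3 kcal/mol either way covering eight cases out of ten; the lower member stays the lower in 264 of 269 pairs that can be ranked; single reaction energies are shifted at least twice as much, 3.4 kcal/mol against 0.1 kcal/mol in the median; what is measured is the change of the kind of energy, not the error of the harmonic treatment.

Carried over unchanged, this pair's difference would be off by 0.4 kcal/mol, outside the 0.3 kcal/mol allowed; in electronic energy as in the zero-point-corrected energy, the lower reaction energy belongs to the methoxy member.

How often such an estimate holds was counted on some computed cases of the class; for further cases it may hold less often.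

A basis as small as def2-SVP describes oxidised sulfur poorly. On the same geometries the more reliable ωB97M-V/def2-TZVP gives electronic reaction energies of +21.3 kcal/mol for the 2-methoxyphenyl member and +14.5 kcal/mol for the methoxy member.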